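Groups at the reacting atoms, as drawn in `C[c:2]1[n:11][n:1][cH:6][n:9][n:3]1.COB(OC)[C:8]#[CH:7]>>COB(OC)[C:8]1=[CH:7][C@@H:6]2[N:1]=[N:11][C@@:2]1(C)[N:3]=[N:9]2`: a methyl group on C2, a hydrogen on C6, a hydrogen on C7, and on C8 a boron carrying two methoxy groups. As drawn, from left to right, this step is a Diels-Alder reaction of an azine with an alkyne. The azine, `C[c:2]1[n:11][n:1][cH:6][n:9][n:3]1`, is a tetrazine: a six-membered ring of four nitrogens and two carbons, running C2, N11, N1, C6, N9, N3. C2 and C6 share no bond, and each sits between two nitrogens. The alkyne, `[CH:7]#[C:8]B(OC)OC`, is a boronate ester with a terminal triple bond, C8-C7. The product side holds one molecule, `COB(OC)[C:8]1=[CH:7][C@H:6]2[N:9]=[N:3][C@:2]1(C)[N:11]=[N:1]2`, a bicycle with C2 and C6 as its bridgeheads. Two bonds form: C2-C8 and C6-C7. No drawn bond breaks. Three two-atom bridges join the bridgeheads: N11 and N1, N3 and N9, C8 and C7. C2-N11, C2-N3, N1-C6 and N9-C6 each drop to a single bond. N11-N1 and N3-N9 each rise to a double bond. C8-C7 is a double bond on the product side. C2 is bonded to N3, N11, C8 and its methyl carbon; C6 is bonded to N1, N9, C7 and its hydrogen. One set of geometries, optimised at B3LYP-D3(BJ)/def2-SVP, serves both levels; a reaction energy is the difference between the separate, relaxed molecules of the two sides; all energies are electronic energies in the gas phase. At M06-2X/def2-TZVP this step's reaction energy is -32.4 kcal/mol; at ωB97M-V/def2-TZVP it is -34.6 kcal/mol: the reaction energy shifts by -2.2 kcal/mol. For this class (182 counted steps), the shift has its median at -3.1 kcal/mol; -4.0 kcal/mol to -2.2 kcal/mol holds eight of ten; this step, one of those counted, lies at the upper end of that span. Given a further step of the class, the class's rule gives that step's reaction energy at ωB97M-V/def2-TZVP as the one at M06-2X/def2-TZVP less 3.1 kcal/mol, with a margin of 0.9 kcal/mol, as far as that span reaches from the median; such a margin covers the move from one level to the other and says nothing of the error left at the second. Applied to this step, the rule turns -32.4 kcal/mol into -35.5 kcal/mol (less 3.1 kcal/mol), where ωB97M-V/def2-TZVP gives -34.6 kcal/mol; the two values lie 0.9 kcal/mol apart, inside the margin; if the 3.1 kcal/mol is left out, the gap comes to 2.2 kcal/mol.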